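On seeing the structures, the forecaster thought of a single fragmentation through a small ring. The reactant `C[C:1](=O)[C:4](C)(C)[CH2:8][NH2:2]` carries an acetyl carbon C1 on the quaternary carbon C4, which bears two methyl groups and the methylene carbon C8, and C8 carries the amino nitrogen N2. The products are `C[C:4](C)=[CH2:8]` and `C[C:1](=O)[NH2:2]`. Between the drawn structures C1-N2 forms, C4-C1 breaks and C8-N2 breaks, while C4-C8 rises to a double bond. The four reacting atoms make up a ring of four.

The forecaster reasoned that orbital alignment in so small a ring would be poor, so that the barrier should be large. It reasoned that the two methyl groups on C4 would stabilise whatever positive or radical character builds at C4 as the bond to C1 lengthens. It thought that the same two groups would push N2 toward C1 and make ring closure cheaper. The carbonyl oxygen was thought to make C1 electrophilic, so that N2 could begin bonding at small cost. The forecaster argued that the developing amide character would stabilise the transition state, and that these helps should keep the barrier from going beyond its estimate. For the geometry, the forecaster pictured a C1-N2 contact that would be substantially formed and a C4-C1 bond that would be stretched beyond an ordinary single bond. The forecaster concluded that both cleavages and the new alkene would be far along, so that the transition state should be late.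

At the saddle point the calculation gives C1-N2 at 1.57 Å and C4-C1 at 2.00 Å and C8-N2 at 1.94 Å at the transition state. For the electronic description of that geometry, charges are IAO charges and bond orders are Wiberg bond orders in the IAO basis, at B3LYP-D3(BJ)/def2-SVP on the data set's geometries. The calculation gives a C1-N2 bond order of 0.81 at the transition state, a C4-C1 bond order of 0.43 and a C8-N2 bond order of 0.48. The bond between the two carbons of the alkene fragment shows a C4-C8 bond order of 1.27. On how far each has come: C1-N2 has made 67% of its change in bond order, and C4-C1 has made 55% of its change in bond order. For the remaining bond, C8-N2 has made 54% of its change in bond order. Over the set, on average the three forming and breaking bonds stand at 58% of their change in bond order, and the calculation gives a synchronicity of 0.93 at the transition state. The charge distribution in the ring has C1 with a charge of 0.41 e at the transition state and N2 with a charge of -0.45 e.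

The question of height comes next, and a convention is needed for it: barriers are counted from the reactant as the data set optimised it on its own; unless something else is named they are given in electronic energy, in the gas phase, at B3LYP-D3/TZVP. The energies are the RGD1 data set's own, at B3LYP-D3/TZVP; the set assigned the saddle point to this reaction with a trained classifier and reports no path followed from it at a DFT level; bond orders and charges are ours, at B3LYP-D3(BJ)/def2-SVP on the data set's geometries. The calculation gives a barrier in electronic energy at B3LYP-D3/TZVP in the gas phase (above the reactant as the data set optimised it on its own) that comes to 60.0 kcal/mol. For the balance between the two sides it gives a reaction energy in electronic energy at B3LYP-D3/TZVP in the gas phase (between the molecules of the two sides, each as the data set optimised it on its own) that comes to -0.4 kcal/mol. For the back reaction it gives a 60.3 kcal/mol reverse barrier in electronic energy at B3LYP-D3/TZVP in the gas phase (above the separate products, each as the data set optimised it on its own).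

The items of the forecast can now be taken one at a time. On the forming bond: the blind forecast of 1.62 Å for C1-N2 at the transition state came out 0.05 Å too long, which counts as a hit. On the carbon-carbon bond that breaks: the forecast of 2.12 Å for C4-C1 came out 0.12 Å too long, which counts as a hit. On the position of the saddle point: the blind forecast that the transition state would be late does not hold: the transition state is central. On the height: the blind forecast of 50.0 kcal/mol for the barrier in electronic energy at B3LYP-D3/TZVP in the gas phase (above the reactant as the data set optimised it on its own) came out 10.0 kcal/mol too low.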